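We start at the whiteboard with the reaction as drawn.

`Cl[c:13]1[cH:11][cH:7][cH:3][c:12]([O:2][CH2:5][CH:10]=[CH2:9])[cH:8]1>>Cl[C:13]1=[CH:11][CH:7]=[CH:3][C:12](=[O:2])[C@@H:8]1[CH2:9][CH:10]=[CH2:5]`

Of the bond between the ether oxygen and the allyl methylene and the new bond between the allyl terminus and the ring carbon, which has come furthest at the transition state?

The reactant is an allyl aryl ether with chlorine on the ring, `Cl[c:13]1[cH:11][cH:7][cH:3][c:12]([O:2][CH2:5][CH:10]=[CH2:9])[cH:8]1`, and the product is a cyclohexadienone that holds the allyl group on a ring carbon, `Cl[C:13]1=[CH:11][CH:7]=[CH:3][C:12](=[O:2])[C@@H:8]1[CH2:9][CH:10]=[CH2:5]`. C8-C9 forms and O2-C5 breaks.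

Bond by bond, the Wiberg order (IAO basis, at B3LYP-D3(BJ)/def2-SVP) at the reactant end of the path, then at the transition state, then at the product end: C8-C9 0.00, 0.37, 0.94; O2-C5 0.94, 0.30, 0.01; C12-O2 1.07, 1.44, 1.80; C5-C10 1.02, 1.50, 1.96; C8-C12 1.34, 1.17, 0.94; C10-C9 1.97, 1.43, 1.04; C13-C8 1.44, 1.25, 1.02; C3-C7 1.42, 1.59, 1.73; C7-C11 1.44, 1.28, 1.14; C11-C13 1.38, 1.53, 1.74.

O2 is the ether oxygen on the ring, C5 the methylene carbon attached to it, C9 the terminal alkene carbon of the allyl group, and C8 the ring carbon that lies between the oxygen-bearing carbon and the chlorine-bearing carbon. In the calculation, of the bonds that form or break, O2-C5, which breaks, has come furthest at the transition state, 68% of its change in bond order, and C8-C9, which forms, least, 39%.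

Again reactant end, transition state, product end of the path: the labelled atoms' IAO charges, at B3LYP-D3(BJ)/def2-SVP, in e: C8 -0.19, -0.17, -0.16; C12 0.21, 0.27, 0.35; O2 -0.33, -0.44, -0.41; C5 -0.04, -0.14, -0.28; C10 -0.14, -0.16, -0.11; C9 -0.28, -0.20, -0.22; C3 -0.21, -0.19, -0.20; C7 -0.12, -0.12, -0.10; C11 -0.17, -0.17, -0.18; C13 0.01, 0.01, 0.03.

O2 and C5 are the two ends of the ether bond that is lost; O2 stays on the ring as the carbonyl oxygen of the dienone, while C5 turns into the alkene terminus of the allyl group in the product. We read from the computed charges that on the way to the transition state O2 and C5 have become more negative by 0.11 e and 0.10 e: the two largest such shifts among the labelled atoms.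

Of the whole shift in charge on the labelled atoms about half lies before the transition state.

At O2 two of the changing bonds meet, the one to the allyl methylene and the one to the ring carbon C12; at C5 likewise two, the one to oxygen and the one to the central allyl carbon C10.

Reactant end of the path, transition state, product end: in that order, the sum of the Wiberg orders of the changing bonds that end at one atom: O2 (O2-C5 and C12-O2): 2.01, 1.74, 1.81, the transition state's neither the lowest nor the highest of the three by as much as 0.10; C5 (O2-C5 and C5-C10): 1.96, 1.80, 1.97, the transition state's the lowest of the three.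

For the chair transition state, with its ring of six reacting atoms, the calculation finds a barrier of 39.9 kcal/mol in electronic energy above the reactant at its lowest located minimum at M06-2X/def2-TZVP//B3LYP-D3(BJ)/def2-SVP in the gas phase.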